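`[CH3:4][OH:8].COC[C:2](c1ccc(C(F)(F)F)cc1)=[O:7]>>[CH2:4]=[O:8].COC[C@@H:2](c1ccc(C(F)(F)F)cc1)[OH:7]`

`[CH3:4][OH:8].COC[C:2](c1cccc(Cl)c1)=[O:7]>>[CH2:4]=[O:8].COC[C@H:2](c1cccc(Cl)c1)[OH:7]`

As drawn, from left to right, either reaction is an uncatalysed transfer of two hydrogens from an alcohol to a carbonyl group.

The 4-(trifluoromethyl)phenyl member and the 3-chlorophenyl member start from the same alcohol, methanol, `[CH3:4][OH:8]`, whose carbon C4 carries H4 and whose oxygen O8 carries H8. The partner in each case is a ketone with the carbonyl carbon C2 and the carbonyl oxygen O7, and C2 also bears a methoxymethyl group and a substituted phenyl ring. The bond changes are common to both members. H4-C4 breaks and H4-C2 forms, so H4 passes from one carbon to the other. O8-H8 breaks and H8-O7 forms, so H8 passes from one oxygen to the other. C4-O8 rises to a double bond, and C2-O7 drops to a single bond.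

The one group that is changed is the substituted phenyl ring, which sits directly on C2, an atom that gains a bond. The substituent on that ring stands further off, on a ring carbon. In the 4-(trifluoromethyl)phenyl member, `COC[C:2](=[O:7])c1ccc(C(F)(F)F)cc1`, a trifluoromethyl group stands para to the ring carbon bonded to C2. In the 3-chlorophenyl member, `COCC(=O)c1cccc(Cl)c1`, a chlorine atom stands meta to that ring carbon.

Methanol gives formaldehyde, `[CH2:4]=[O:8]`, in both reactions. The ketones become the secondary alcohols `COC[C@H:2]([OH:7])c1ccc(C(F)(F)F)cc1` and `COC[C@@H:2]([OH:7])c1cccc(Cl)c1`, in which C2 carries the former H4 and O7 carries the former H8.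

One set of geometries, from B3LYP-D3(BJ)/def2-SVP, serves both kinds of energy, and the harmonic frequencies come from there too; which barrier is the lower is said only for gaps over 1.0 kcal/mol; the two barriers have one kind of zero: the separated molecules; every barrier below is computed at B3LYP-D3(BJ)/def2-SVP in the gas phase; the zero-point-corrected energy is the electronic energy plus the zero-point energy of the harmonic vibrations.

In electronic energy the barrier is 23.6 kcal/mol for the 4-(trifluoromethyl)phenyl member and 22.1 kcal/mol for the 3-chlorophenyl member: the two lie 1.5 kcal/mol apart, and the 3-chlorophenyl member has the lower barrier.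

In the zero-point-corrected energy, the 4-(trifluoromethyl)phenyl member has a barrier of 20.8 kcal/mol and the 3-chlorophenyl member one of 19.1 kcal/mol; the gap is 1.7 kcal/mol, and the lower barrier is the 3-chlorophenyl member's.

The change from electronic energy to the zero-point-corrected energy moves the 4-(trifluoromethyl)phenyl member's barrier by -2.8 kcal/mol and the 3-chlorophenyl member's by -3.0 kcal/mol: the gap (the 3-chlorophenyl member's barrier less the 4-(trifluoromethyl)phenyl member's) goes from -1.5 kcal/mol to -1.7 kcal/mol and so moves by 0.2 kcal/mol.

For the 250 pairs counted in this class, which 226 reactions make up, the same change of the kind of energy moves a barrier by 2.5 kcal/mol in the median and a pair's gap by 0.2 kcal/mol, sizes without sign; eight of ten gaps move by 0.3 kcal/mol or less; among the 136 pairs with a called gap in electronic energy the order is the same in the zero-point-corrected energy for 118, the other way round for none and too close to call for 18; this pair is among those counted.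

Where a further pair of the class comes in, carry the gap over from electronic energy to the zero-point-corrected energy unchanged and allow 0.3 kcal/mol, which covers eight cases of ten; the barriers themselves move at least twice as far: 2.5 kcal/mol in the median against 0.2 kcal/mol; none of these numbers says how accurate the harmonic treatment is.

The gap of this pair moves by 0.2 kcal/mol, which lies within the 0.3 kcal/mol of eight in ten; the pair's order holds: the 3-chlorophenyl member has the lower barrier in electronic energy and in the zero-point-corrected energy.

How often such an estimate holds was counted on some computed cases of the class; for further cases it may hold less often.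

Outside that comparison, on the same geometries, the more reliable ωB97M-V/def2-TZVP gives electronic barriers of 32.2 kcal/mol for the 4-(trifluoromethyl)phenyl member and 30.8 kcal/mol for the 3-chlorophenyl member.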